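The bonds to be made and broken come straight off the drawing: `COC(=O)[C:5](C#N)=[N+:1]=[N-:4].C1CC[C:2](=[S:9])C1>>COC(=O)[C@:5]1(C#N)[N:1]=[N:4][C:2]2(CCCC2)[S:9]1`. As drawn, from left to right, this step is a 1,3-dipolar cycloaddition of a diazo compound to a thiocarbonyl group. Two new bonds have to be made, C5-S9 and N4-C2. C5-N1 drops to a single bond, and S9-C2 drops to a single bond. No atom leaves: everything in the two starting molecules ends up in the one product. The diazo compound `COC(=O)[C:5](C#N)=[N+:1]=[N-:4]` is a methyl ester, and its diazo carbon C5 carries the ester group, the cyano group and N1. N1 bears the formal plus charge and N4, at the end of the chain, the formal minus charge. The thioketone `[S:9]=[C:2]1CCCC1` is cyclopentanethione: C2 is a ring carbon of a five-membered carbocycle, flanked by two methylene groups, and S9 is double-bonded to it. The product `COC(=O)[C@:5]1(C#N)[N:1]=[N:4][C:2]2(CCCC2)[S:9]1` has a new five-membered ring that runs C5, N1, N4, C2, S9 and closes back on C5. It carries no formal charges. C2 now belongs to both rings, a spiro centre, and its four neighbours are N4, S9 and the two methylene carbons. C5 has four different neighbours, the ester group, the cyano group, N1 and S9, and it is a stereocentre, drawn with one configuration. A barrier is counted from the separated molecules; the structures are the gas-phase ones throughout, and a solvent model is laid on them in single-point calculations; barriers are told in electronic energy, at B3LYP-D3(BJ)/def2-SVP. This step's barrier is 9.7 kcal/mol in the gas phase and 11.8 kcal/mol in a conductor-like polarizable continuum model of toluene, a shift of +2.1 kcal/mol with the change of medium. Across the 46 steps counted in this class, a median shift of +0.9 kcal/mol is found, and a span of +0.4 kcal/mol to +1.4 kcal/mol for eight of ten; this step is one of the counted; it lies above that span. Should a further step of the class come up, the class's rule gives that step's barrier in the conductor-like model of toluene as the one in the gas phase plus 0.9 kcal/mol; the margin on that is 0.5 kcal/mol, the farthest that the span runs from its median; no error of a continuum model is in that margin, only the spread of the shift; with 0.5 kcal/mol of margin on 0.9 kcal/mol, eight cases of ten share the sign of the shift, while its size runs from +0.4 kcal/mol to +1.4 kcal/mol. Taking this step as the case, 9.7 kcal/mol plus 0.9 kcal/mol is 10.6 kcal/mol, and the calculation in the conductor-like model of toluene has 11.8 kcal/mol, so that 1.2 kcal/mol lies between the two, outside the margin; had nothing been added, 2.1 kcal/mol would lie between the two.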